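`Clc1ccc([C:3]#[N+:5][S-:4])cc1.c1csc([C:6]#[CH:7])c1>>Clc1ccc(-[c:3]2[n:5][s:4][cH:7][c:6]2-c2cccs2)cc1`

`Clc1ccc([C:3]#[N+:5][S-:4])cc1.C[C:6]#[CH:7]>>C[c:6]1[c:3](-c2ccc(Cl)cc2)[n:5][s:4][cH:7]1`

Each of the two reactions drawn here, read from left to right, is a 1,3-dipolar cycloaddition of a nitrile sulfide to an alkyne.

The single change between the two structures is the group on C6: a 2-thienyl group in the 2-thienyl member, a methyl group in the methyl member. The nitrile sulfide is the same molecule in each case, a chain of C3, N5 and S4 with C3-N5 drawn as a triple bond, a formal positive charge on N5 and a formal negative charge on S4. C3 carries a phenyl ring with a chlorine para to it. The partner is a terminal alkyne, with C6-C7 drawn as a triple bond and one hydrogen on C7: ethynylthiophene in the 2-thienyl member, joined to C6 through the ring carbon next to the thiophene sulfur, and propyne in the methyl member. In both members two bonds form, C3-C6 and S4-C7, and none breaks. C3-N5 and C6-C7 remain as bonds of the new ring. The varied group stands directly on a reacting atom, C6, which is one end of the new C3-C6 bond and the neighbour of C7. Each product is an isothiazole, a five-membered ring of C3, N5, S4, C7 and C6, with the chlorophenyl ring on C3 and a hydrogen on C7.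

The barriers are told in electronic energy, in the gas phase; for either member a barrier is the height above the separated molecules; no structure is optimised anew for either level: the geometries are those of B3LYP-D3(BJ)/def2-SVP; no lower barrier is named where the two lie within 1.0 kcal/mol.

The 2-thienyl member's barrier stands at 19.3 kcal/mol and the methyl member's at 17.9 kcal/mol at B3LYP/def2-SVP: the methyl member has the lower one, by 1.4 kcal/mol.

At B3LYP-D3(BJ)/def2-SVP, the 2-thienyl member has a barrier of 5.6 kcal/mol and the methyl member one of 9.9 kcal/mol; the gap is 4.3 kcal/mol, and the lower barrier is the 2-thienyl member's.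

Between B3LYP/def2-SVP and B3LYP-D3(BJ)/def2-SVP the two barriers move by -13.7 kcal/mol (the 2-thienyl member) and -8.0 kcal/mol (the methyl member); the methyl member's barrier less the 2-thienyl member's makes a gap of -1.4 kcal/mol before the change and of +4.3 kcal/mol after, a move of 5.7 kcal/mol.

With 312 pairs of 247 reactions of this class counted, the sizes of the moves have these medians: 7.7 kcal/mol for a barrier, 0.3 kcal/mol for a gap; for eight of ten gaps the move is 0.8 kcal/mol or less; of the 111 pairs whose gap is called at B3LYP/def2-SVP, the order is kept at B3LYP-D3(BJ)/def2-SVP by 79, turned round by 5 and too close to call for 27; this pair is one of those counted.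

Where a further pair of the class comes in, take the gap at B3LYP/def2-SVP as the estimate of the gap at B3LYP-D3(BJ)/def2-SVP, usually to within 0.8 kcal/mol; against a gap's 0.3 kcal/mol, a barrier's own median move is 7.7 kcal/mol: twice as much or more; none of these numbers says how accurate either level is.

Here the gap moves by 5.7 kcal/mol and so lies beyond the 0.8 kcal/mol that eight of ten keep; the methyl member has the lower barrier at B3LYP/def2-SVP and the 2-thienyl member at B3LYP-D3(BJ)/def2-SVP: the order turns.

How often such an estimate holds was counted on some computed cases of the class; for further cases it may hold less often.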